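`O=[C:3]=[CH:8]Cl.COC(=O)[CH:9]=[O:1]>>COC(=O)[C@H:9]1[C@@H:8](Cl)[C:3](=O)[O:1]1`

`O=[C:3]=[CH:8]Br.COC(=O)[CH:9]=[O:1]>>COC(=O)[C@@H:9]1[C@H:8](Br)[C:3](=O)[O:1]1`

Each of the two reactions drawn here, read from left to right, is a [2+2] cycloaddition of a ketene with a carbonyl compound to a beta-lactone.

The one change between the two structures is the halogen bonded to C8: chlorine in the chloro member, bromine in the bromo member. Halogen aside, the two products are drawn as mirror images, but the hand is arbitrary: each reaction gives both enantiomers. In each member, one molecule is a ketene, in which C3 is double-bonded to its oxygen and to C8, and C8 carries the halogen and a hydrogen. The other molecule, identical in the two reactions, is methyl glyoxylate: an aldehyde whose carbonyl carbon C9, double-bonded to O1, bears a hydrogen and a methyl ester group. In both reactions two bonds form, C8-C9 and C3-O1. None of the drawn bonds breaks outright; C8-C3 drops to a single bond, and so does C9-O1. The halogen stands on an atom that gains a bond: C8, one end of the new carbon-carbon bond. Each product is a beta-lactone with a four-membered ring. The ring runs through O1, C3, C8 and C9; C3 keeps its exocyclic carbonyl oxygen, C8 holds the halogen and a hydrogen, and C9 holds a hydrogen and the methyl ester group, with C8 and C9 drawn as defined stereocentres.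

One set of geometries, from B3LYP-D3(BJ)/def2-SVP, serves both levels; the barriers are given in electronic energy, in the gas phase; at 1.0 kcal/mol or less a gap counts as too close to call; a barrier means, for both members, the height above the separated molecules. For the chloro member the barrier at B3LYP-D3(BJ)/def2-SVP is 11.2 kcal/mol, for the bromo member it is 12.6 kcal/mol, a gap of 1.4 kcal/mol with the chloro member as the lower. At B3LYP-D3(BJ)/def2-TZVP, the chloro member has a barrier of 14.2 kcal/mol and the bromo member one of 15.3 kcal/mol: the two lie 1.1 kcal/mol apart, and the chloro member has the lower barrier. Going from B3LYP-D3(BJ)/def2-SVP to B3LYP-D3(BJ)/def2-TZVP, the barrier of the chloro member moves by +3.0 kcal/mol, that of the bromo member by +2.7 kcal/mol; the bromo member's barrier less the chloro member's makes a gap of +1.4 kcal/mol before the change and of +1.1 kcal/mol after, a move of 0.3 kcal/mol. Among 461 counted pairs that 357 reactions of the class form, the median size of a barrier's move is 2.8 kcal/mol, that of a gap's move 0.4 kcal/mol; 0.8 kcal/mol or less is the move of eight gaps in ten; counted over the 338 pairs whose gap is called at B3LYP-D3(BJ)/def2-SVP: the same order at B3LYP-D3(BJ)/def2-TZVP in 323, the other order in none, too close to call in 15; the count takes in this pair too. For a further pair of this class, the estimate of the gap at B3LYP-D3(BJ)/def2-TZVP is the gap at B3LYP-D3(BJ)/def2-SVP, to within 0.8 kcal/mol in eight cases of ten; a single barrier is another matter: its median move, 2.8 kcal/mol, is at least twice the gap's, 0.4 kcal/mol; what is counted is what the change of level does to a pair's gap, not the error of either level. The gap of this pair moves by 0.3 kcal/mol, which lies within the 0.8 kcal/mol that covers eight cases of ten; the chloro member has the lower barrier at B3LYP-D3(BJ)/def2-SVP and at B3LYP-D3(BJ)/def2-TZVP alike: the order holds.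

How often such an estimate holds was counted on some computed cases of the class; for further cases it may hold less often.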